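Which bonds have to be made and broken, by atom label, in `C/[N+:6]([CH2-:8])=[CH:9]\C#N.FC(F)(F)C(F)(F)[CH:1]=[CH2:2]>>C[N:6]1[CH2:8][CH2:2][C@@H:1](C(F)(F)C(F)(F)F)[C@@H:9]1C#N`, and what stands on each side of this step?

The step drawn here, read from left to right, is a 1,3-dipolar cycloaddition of an azomethine ylide to an alkene.

C9-C1 and C8-C2 are the two new bonds on the product side. C8 and C9 belong to one reactant, C1 and C2 to the other, and each new bond joins the two molecules. No atom leaves its partner, and the drawing marks no bond as broken; what is gone is double-bond character. C1-C2 drops to a single bond, and the double bond that N6 carries in the ylide is a single bond in the product.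

The first reactant is a chain of three atoms, C8, N6 and C9. Its central atom, N6, has a formal positive charge and bears a methyl group. C8 is a methylene end with a formal negative charge, joined to N6 by a single bond. C9 is a carbon with one hydrogen, doubly bonded to N6, and it bears the cyano group. The second reactant is an alkene with a methylene end at C2. Its other carbon, C1, has one hydrogen and bears the pentafluoroethyl group.

The product is a neutral pyrrolidine, a five-membered ring of N6, C8, C2, C1 and C9, with the formal charges gone. The methyl group stands on the ring nitrogen. C8 and C2 are ring methylene carbons. C9 and C1 are neighbouring stereocentres, each with one hydrogen, C9 with the cyano group and C1 with the pentafluoroethyl group.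

The two levels differ in how the energy is computed, not in the structures: the geometries are those of B3LYP-D3(BJ)/def2-SVP; reaction energies are differences between the separate, relaxed molecules of the two sides; electronic energies in the gas phase are used throughout.

For this step the calculation gives a reaction energy of -60.4 kcal/mol at B3LYP-D3(BJ)/def2-SVP and of -65.7 kcal/mol at ωB97M-V/def2-TZVP; the shift is -5.3 kcal/mol.

In this class, with 449 steps counted, the median shift is -6.9 kcal/mol, with eight of ten between -8.5 kcal/mol and -5.0 kcal/mol; this step, one of those counted, lies inside that span.

For a further step of this class, the class's rule gives that step's reaction energy at ωB97M-V/def2-TZVP as the one at B3LYP-D3(BJ)/def2-SVP less 6.9 kcal/mol, allowing 1.9 kcal/mol, as far as that span reaches from the median; what the margin covers is the shift's spread among the counted steps, not the error of either level.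

On this step: -60.4 kcal/mol less 6.9 kcal/mol gives -67.3 kcal/mol; the calculation at ωB97M-V/def2-TZVP has -65.7 kcal/mol; the difference, 1.6 kcal/mol, is inside the margin.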